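How much does the barrier of this step depend on the level of theory?

Let us start with the two molecules and look at what sits on the atoms that react. The reaction as drawn is `C[Si](C)(C)[N:3]=[N+:4]=[N-:2].C1COC([C:8]#[CH:7])O1>>C[Si](C)(C)[n:3]1[n:4][n:2][c:8](C2OCCO2)[cH:7]1`. In the azide chain, N3 carries the trimethylsilyl group, N4 stands in the middle with a formal plus charge, and N2 stands at the open end with a formal minus charge. In the alkyne, C7 carries a hydrogen and C8 carries a ring substituent. That substituent is a ring of five atoms, two of them oxygen.

As drawn, from left to right, this step is a 1,3-dipolar cycloaddition of an azide to an alkyne. Two bonds form, N3-C7 and N2-C8. The product has a new ring of five atoms, three of them nitrogen, and the trimethylsilyl group stays on its nitrogen.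

Now to your question. The saddle point of this step and the minima on both sides were optimised at B3LYP-D3(BJ)/def2-SVP. Every other level is a single point on those same geometries. Two things are open. How far does each level's barrier lie from that of the geometry's own level? And how high is the barrier at each level? As the convention for what comes next, the level is B3LYP-D3(BJ)/def2-SVP in the gas phase, the energies are given in electronic energy and a barrier is counted from the complex of the two partners, unless something else is named.

Take the shifts first, and begin with the level that changes the basis set alone: with B3LYP-D3(BJ)/def2-SVP as the reference, B3LYP-D3(BJ)/def2-TZVP//B3LYP-D3(BJ)/def2-SVP moves the barrier, counted from the complex of the two partners, by no more than 0.5 kcal/mol, in electronic energy in the gas phase: the two values count as about the same. Next comes a second functional, one basis set after the other. On its first basis set, with B3LYP-D3(BJ)/def2-SVP as the reference, M06-2X/6-31G(d)//B3LYP-D3(BJ)/def2-SVP gives a barrier, counted from the complex of the two partners, that is 1.8 kcal/mol higher, in electronic energy in the gas phase. On its second basis set, with B3LYP-D3(BJ)/def2-SVP as the reference, M06-2X/def2-TZVP//B3LYP-D3(BJ)/def2-SVP gives a barrier, counted from the complex of the two partners, that is 3.9 kcal/mol higher, in electronic energy in the gas phase. A third functional comes after that: with B3LYP-D3(BJ)/def2-SVP as the reference, PBE0-D3(BJ)/def2-TZVP//B3LYP-D3(BJ)/def2-SVP gives a barrier, counted from the complex of the two partners, that is 1.1 kcal/mol lower, in electronic energy in the gas phase. The final level of the row brings a fourth functional: with B3LYP-D3(BJ)/def2-SVP as the reference, ωB97X-D/6-311+G(d,p)//B3LYP-D3(BJ)/def2-SVP gives a barrier, counted from the complex of the two partners, that is 2.5 kcal/mol higher, in electronic energy in the gas phase.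

Now the barriers themselves, in the same order of levels. The barrier in electronic energy above the complex of the two partners in the gas phase, always with the saddle point and the minima on both sides as optimised at B3LYP-D3(BJ)/def2-SVP, comes to 24.4 kcal/mol at B3LYP-D3(BJ)/def2-SVP, 24.9 kcal/mol at B3LYP-D3(BJ)/def2-TZVP, 26.2 kcal/mol at M06-2X/6-31G(d), 28.3 kcal/mol at M06-2X/def2-TZVP, 23.3 kcal/mol at PBE0-D3(BJ)/def2-TZVP and 26.9 kcal/mol at ωB97X-D/6-311+G(d,p).

The reaction energies come next, again in that order. The geometry's own level comes with a -61.5 kcal/mol reaction energy at B3LYP-D3(BJ)/def2-SVP in the gas phase, in electronic energy, between the minima at the two ends of the path. Changing the basis set alone brings in a -56.3 kcal/mol reaction energy at B3LYP-D3(BJ)/def2-TZVP//B3LYP-D3(BJ)/def2-SVP in the gas phase, in electronic energy, between the minima at the two ends of the path. The second functional starts with a -68.2 kcal/mol reaction energy at M06-2X/6-31G(d)//B3LYP-D3(BJ)/def2-SVP in the gas phase, in electronic energy, between the minima at the two ends of the path. On its other basis set, the step carries a -61.5 kcal/mol reaction energy at M06-2X/def2-TZVP//B3LYP-D3(BJ)/def2-SVP in the gas phase, in electronic energy, between the minima at the two ends of the path. The third functional gives the step a -67.3 kcal/mol reaction energy at PBE0-D3(BJ)/def2-TZVP//B3LYP-D3(BJ)/def2-SVP in the gas phase, in electronic energy, between the minima at the two ends of the path. The final level of the row closes with a -65.5 kcal/mol reaction energy at ωB97X-D/6-311+G(d,p)//B3LYP-D3(BJ)/def2-SVP in the gas phase, in electronic energy, between the minima at the two ends of the path.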